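Student: When the ethyl group of the ethyl ketone changes places, is its methylene carbon most negative at the transition state of the three places along the path?

Tutor: `[H]/N=C(\C[C:4](=O)[CH2:7]C)[C:9](C)=[O:6]>>[H]/N=C1\C[C:4](=O)[O:6][C:9]1(C)[CH2:7]C` The chain as drawn holds an imine carbon with an acetyl group on one side and, across a methylene, an ethyl ketone on the other. The product is a lactone ring of five atoms that keeps the imine. C7-C9 forms, C4-O6 forms and C7-C4 breaks.

In e, and in the order reactant end of the path, transition state, product end, the labelled atoms bear these IAO charges, at B3LYP-D3(BJ)/def2-SVP: C7 -0.28, -0.40, -0.23; C4 0.40, 0.47, 0.51; O6 -0.39, -0.39, -0.35; C9 0.36, 0.36, 0.21.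

C7 is the methylene carbon of the ethyl group, bonded to the ketone carbon in the open chain and to the ring carbon that bears the methyl group in the lactone, and at the transition state C7 is more negative than at the reactant end of the path, by 0.12 e, and than at the product end, by 0.17 e. Signs left aside, there is more charge on the labelled atoms at the transition state than at the reactant end of the path or at the product end.

Again reactant end, transition state, product end of the path: the Wiberg orders (IAO basis, at B3LYP-D3(BJ)/def2-SVP) of the bonds that change: C7-C9 0.00, 0.24, 0.98; C4-O6 0.01, 0.48, 1.08; C7-C4 0.98, 0.33, 0.01; C9-O6 1.85, 1.37, 0.89.

C7-C4 is the bond from the ethyl group to the ketone carbon, C7-C9 the bond from that ethyl group to the former acetyl carbon, and among the bonds that form or break the one furthest along at the transition state is C7-C4, which breaks, at 67% of its change in bond order; the one least far along is C7-C9, which forms, at 25%. Reactant end of the path, transition state, product end: in that order, the sum of the Wiberg orders of the changing bonds that end at one atom: C7 (C7-C9 and C7-C4): 0.98, 0.57, 0.99, the transition state's the lowest of the three. Lowest at the transition state, by 0.10 or more against both ends, in 95, neither lowest nor highest by that much in 5, highest in 0: that is how the sum of the orders of an atom's changing bonds stands in every 100 labelled atoms, in the steps computed for this set as this one was, that have two or more such bonds and are more negative at the transition state than at either end of the path; C7 is among the 95 with the lowest sum at the transition state.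

The reacting atoms C7, C4, O6 and C9 form a ring of four atoms at the transition state, and for the passage of the ethyl group through it the calculation finds a 75.2 kcal/mol barrier in electronic energy above the minimum at the reactant end of the path at ωB97M-V/def2-TZVP//B3LYP-D3(BJ)/def2-SVP in the gas phase.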